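Six atoms make up the ring of the reacting atoms at the saddle point, and the reaction as drawn names them: `CS/[CH:6]=[CH:2]/[CH:7]=[CH2:5].C[C:4](C(=O)C(F)(F)F)=[CH2:1]>>CS[C@H:6]1[CH:2]=[CH:7][CH2:5][C@:4](C)(C(=O)C(F)(F)F)[CH2:1]1`. As drawn, from left to right, this step is a Diels-Alder reaction.

Around that ring at the saddle point the labels run C5, C7, C2, C6, C1, C4. Two bonds form, C5-C4 and C6-C1. C7-C2 rises to a double bond, while C5-C7, C2-C6 and C4-C1 each drop to a single bond. C6 carries the methylthio group; C4 carries a methyl group and the trifluoroacetyl group.

A barrier is always a barrier at some level, so a careful reader asks what stands behind the number. Where do the structures come from? The saddle point and the minima on both sides were optimised at B3LYP-D3(BJ)/def2-SVP in gas phase, and every other level here is a single point on those structures. Two things remain open. How far does the barrier differ from that level to each of the others? And what value stands at each level? Unless the sentence names something else, read every energy as electronic energy at B3LYP-D3(BJ)/def2-SVP in the gas phase and every barrier as measured from the separated molecules.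

The differences come before the values. Take the first single point: from B3LYP-D3(BJ)/def2-SVP to B3LYP/6-31G(d)//B3LYP-D3(BJ)/def2-SVP the barrier, counted from the separated molecules, rises by 11.9 kcal/mol; both barriers are in electronic energy in the gas phase. The next level shares its basis set with that one. Here from B3LYP-D3(BJ)/def2-SVP to B3LYP-D3(BJ)/6-31G(d)//B3LYP-D3(BJ)/def2-SVP the barrier, counted from the separated molecules, moves by 0.5 kcal/mol: the two values count as about the same; both barriers are in electronic energy in the gas phase. What of a level with another functional and another basis set? From B3LYP-D3(BJ)/def2-SVP to M06-2X/def2-TZVP//B3LYP-D3(BJ)/def2-SVP the barrier, counted from the separated molecules, rises by 7.0 kcal/mol; both barriers are in electronic energy in the gas phase. Two levels remain, and both are built on one functional. Take the first of them: from B3LYP-D3(BJ)/def2-SVP to ωB97X-D/6-311+G(d,p)//B3LYP-D3(BJ)/def2-SVP the barrier, counted from the separated molecules, rises by 6.1 kcal/mol; both barriers are in electronic energy in the gas phase. For the second of them, from B3LYP-D3(BJ)/def2-SVP to ωB97X-D/def2-SVP//B3LYP-D3(BJ)/def2-SVP the barrier, counted from the separated molecules, rises by 4.1 kcal/mol; both barriers are in electronic energy in the gas phase.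

Those are differences, and a reader of a paper meets values. What value stands at each level, with the geometry's own level at the head? Level after level on the same structures (the saddle point and the minima on both sides, from B3LYP-D3(BJ)/def2-SVP), the barrier in electronic energy above the separated molecules in the gas phase reads 10.0 kcal/mol at B3LYP-D3(BJ)/def2-SVP, 21.9 kcal/mol at B3LYP/6-31G(d), 9.5 kcal/mol at B3LYP-D3(BJ)/6-31G(d), 17.0 kcal/mol at M06-2X/def2-TZVP, 16.1 kcal/mol at ωB97X-D/6-311+G(d,p) and 14.1 kcal/mol at ωB97X-D/def2-SVP.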